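The forecaster's first thought on seeing `CC(C)N=C=O` and `CC=O` was that a four-membered arrangement of reacting atoms should be a costly one. The forecaster reasoned that the breaking sigma bond would have to overlap with a pi bond at a sharp angle, and that the isocyanate would have to bend away from linearity. With no catalyst and no relay molecule at hand, it expected nothing to ease the transfer of the hydrogen.

What would help? The forecaster thought that the aldehyde hydrogen should be rather weakly bound and that the acyl carbon could take on some nucleophilic character. It reasoned that the central carbon of the isocyanate should be electrophilic. The isopropyl group on nitrogen was expected to change the picture very little. The forecaster concluded that the barrier should be high all the same.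

Where would the transition state sit? The forecaster assumed a mild driving force, and it argued that this and a high barrier should place the transition state near the middle. The hydrogen was expected to be well detached from carbon and about equally far from nitrogen, with the new bond to nitrogen still above its final amide length.

What do the drawn structures fix? In the labelled reaction `CC(C)[N:2]=[C:8]=O.C[CH:9]=O>>CC(C)[NH:2][C:8](=O)[C:9](C)=O`, C8-C9 forms, N2-H9 forms and C9-H9 breaks. The product `C[C:9](=O)[C:8](=O)[NH:2]C(C)C` is one molecule. At the saddle point the reacting atoms C9, H9, N2 and C8 make a ring of four atoms.

Bond orders (Wiberg, IAO basis) and IAO charges are ours, at B3LYP-D3(BJ)/def2-SVP on the geometries of the RGD1 data set. The saddle point and the energies are that set's own: electronic energies at B3LYP-D3/TZVP in the gas phase, each side as the set optimised it, each molecule on its own. The set assigned the saddle point to this reaction with a trained classifier, and it reports no path followed from it at a DFT level.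

Where is the hydrogen at the saddle point? The optimised structure has C9-H9 at 1.46 Å at the transition state. On this breaking bond, the forecast of 1.42 Å for C9-H9 came out 0.04 Å too short, which counts as a hit. On the nitrogen side the same structure shows N2-H9 at 1.29 Å. The forecast of 1.35 Å for N2-H9 came out 0.06 Å too long, which counts as a hit.

And the two carbon atoms? The geometry places C8-C9 at 2.14 Å, which goes with a C8-C9 bond order of 0.28. The bond of the isocyanate that takes part in the ring shows an N2-C8 bond order of 1.54.

How far has each bond come? In shares of bond order, C9-H9 has made 64% of its change in bond order, and N2-H9 has made 44% of its change in bond order. For the carbon-carbon bond, C8-C9 has made 32% of its change in bond order. At the transition state, C9-H9 is further along than N2-H9, and at the transition state, C8-C9 is less advanced than C9-H9. Over all three, on average the three forming and breaking bonds stand at 47% of their change in bond order at the transition state. As to the position of the saddle point, the blind forecast that the transition state would be central holds: the saddle point is central.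

What does the step give back? The calculation finds a reaction energy that comes to -19.8 kcal/mol. For the way back there is a reverse barrier of 87.5 kcal/mol above the product.

How high is the climb in the forward direction? The saddle point stands for a barrier of 67.7 kcal/mol above the separate reactants. Against that number, the blind forecast of 62.0 kcal/mol for the barrier came out 5.7 kcal/mol too low.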